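The forecaster looked at `[CH2:3]=[S:10].C[C:9](=[O:6])[O:2][OH:4]>>[CH2:3]=[S:10]=[O:4].C[C:9]([OH:6])=[O:2]` and thought straight away of an oxygen atom passing to sulfur. The step drawn here, read from left to right, is an oxidation of a thiocarbonyl compound at sulfur to a sulfine (a thiocarbonyl oxide) by a peracid. Partner A is `[CH2:3]=[S:10]`, which bears C3 and S10, and partner B is `C[C:9](=[O:6])[O:2][OH:4]`, which bears O2, O4, O6, H4 and C9.

Which bonds have to change? Reading the two sides, O4 leaves O2 and lands on S10, and H4 leaves O4 and lands on O6. That means two bonds break, O4-O2 and O4-H4, and two form, S10-O4 and H4-O6. In the acetyl part, O2-C9 rises to a double bond and C9-O6 drops to a single bond.

What would the path look like? The forecaster pictured the sulfur approaching O4 along the line of the O4-O2 bond. It expected H4 to walk over to O6 as O4 detached from O2. The forecaster reasoned that the acetyl group would hold O6 in position for that shuttle.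

How high would the climb be? The forecaster reasoned that a weak peroxide bond and a built-in hydrogen transfer would keep the electronic cost down. It expected a further penalty in free energy for bringing two molecules together. The forecaster judged that a small, willing sulfur partner would ease the transfer, and it guessed one figure for the free energy barrier.

What would the saddle point look like? The forecaster expected O4-O2 to be stretched beyond its resting length and still unbroken. It expected S10-O4 to be still long, since sulfur bonds would be long and the attack only partway. The forecaster reasoned that both distances would sit midway between their reactant and product values, and it concluded that the transition state would be central.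

Now to the calculation, and to the energy. Unless something else is named, barriers are counted from the separated molecules and given in free energy (low modes after Grimme, 1 M), in the gas phase, at ωB97M-V/def2-TZVP//B3LYP-D3(BJ)/def2-SVP. Reshaping the two molecules is the place to begin: the electronic distortion energy of partner B at B3LYP-D3(BJ)/def2-SVP in the gas phase, 25.8 kcal/mol, is larger than that of partner A, 0.2 kcal/mol. The 0.2 kcal/mol of electronic energy to distort partner A, the 25.8 kcal/mol of electronic energy to distort partner B and the electronic interaction energy of -16.3 kcal/mol between them add up to the barrier of 9.7 kcal/mol in electronic energy above the separated molecules at B3LYP-D3(BJ)/def2-SVP in the gas phase. Counting free energy, the calculation arrives at a 28.2 kcal/mol barrier above the separated molecules, in free energy (low modes after Grimme, 1 M) at ωB97M-V/def2-TZVP//B3LYP-D3(BJ)/def2-SVP in the gas phase. The blind forecast of 21.0 kcal/mol for the barrier in free energy (low modes after Grimme, 1 M) above the separated molecules at ωB97M-V/def2-TZVP//B3LYP-D3(BJ)/def2-SVP in the gas phase came out 7.2 kcal/mol too low.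

How long is the new sulfur-oxygen bond at the saddle point? The path ends with S10-O4 at 1.51 Å at the product end of the path. The optimised structure at the saddle point has S10-O4 at 2.07 Å at the transition state. The forecast of 2.15 Å for S10-O4 came out 0.08 Å too long, which counts as a hit.

And the peroxide link? The path opens with O4-O2 at 1.43 Å at the reactant end of the path. In the computed saddle point stands O4-O2 at 1.83 Å at the transition state. The forecast of 1.85 Å for O4-O2 came out 0.02 Å too long, which counts as a hit.

What is the hydrogen doing at that moment? On its way between the two oxygen atoms, O4-H4 at the transition state, 1.01 Å, is shorter than H4-O6, 1.64 Å. Along the path H4-O6 and O4-H4 change together. Along the path the bonds change in one stage.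

How much charge has moved by then? By bond order is meant the Wiberg bond order in the IAO basis, by charge the IAO charge, at B3LYP-D3(BJ)/def2-SVP. The reactants have S10 with a charge of 0.05 e at the reactant end of the path, and the saddle point has S10 with a charge of 0.38 e at the transition state. The oxygen left behind on the acid carries the other side of the account, with O2 with a charge of -0.16 e at the reactant end of the path and O2 with a charge of -0.34 e at the transition state. Across the two molecules, partner A has given up 0.39 e of charge at the transition state, and partner B has taken up 0.39 e of charge at the transition state.

What do the bond orders say at the saddle point? Around the peroxide oxygen, the bond order of O4-O2 at the transition state, 0.50, is smaller than that of O4-H4, 0.71. In the acetyl part the calculation has O2-C9 with a bond order of 1.31 at the transition state beside C9-O6 with a bond order of 1.59.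

How far has each changing bond come, then? S10-O4 has made 40% of its change in bond order, and O4-O2 has made 49% of its change in bond order. For the hydrogen, H4-O6 has made 14% of its change in bond order, and O4-H4 has made 8% of its change in bond order. The four forming and breaking bonds have made 28% of their change in bond order on average. The blind forecast that the transition state would be central does not hold: the transition state is early.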